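Question: how high is the barrier of the step below, and what does its transition state look like?

The forecaster could see the structures, the bonds that change and the level of the calculation, and it could see no number from that calculation. The reaction in front of it is `C[C:1](C)=[S+:3][O-:2].FC(F)[C:4]1=[CH:7]CCC1>>C[C:1]1(C)[S:3][O:2][C@@:4]2(C(F)F)CCC[C@@H:7]12`.

As drawn, from left to right, this step is a 1,3-dipolar cycloaddition of a sulfine (a thiocarbonyl oxide) to an alkene.

Partner A is `C[C:1](C)=[S+:3][O-:2]`, which bears C1, O2 and S3, and partner B is `FC(F)[C:4]1=[CH:7]CCC1`, which bears C4 and C7. In partner A the sulfur atom S3 stands in the middle, with a double bond to C1 and a single bond to O2. S3 carries the positive formal charge and O2 the negative one, while C1 bears two methyl groups. Partner B is a ring of five carbon atoms with a double bond between C4 and C7, and C4 bears the difluoromethyl group. The bonds C1-C7 and O2-C4 form, and C1-S3 and C7-C4 each drop to a single bond. The new ring of the product holds C1, S3, O2, C4 and C7.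

The forecaster reasoned that the difluoromethyl group would pull electron density out of the double bond. It reasoned that C7 would then be the better partner for C1, and that O2 would reach for C4. The forecaster expected the C1-C7 distance to be the shorter of the two at the transition state, and it expected the O2-C4 distance to be the longer. The forecaster judged that a sulfine would be a moderately reactive dipole, and that the alkene would not be strongly activated. The forecaster argued that two pi bonds would become two sigma bonds, and that the reaction would release energy. The forecaster concluded that the transition state would be central.

Geometry is the place to start. For the new carbon-carbon bond the calculation shows a C1-C7 distance of 1.56 Å at the product end of the path and a C1-C7 distance of 2.29 Å at the transition state. The forecast of 2.20 Å for C1-C7 was 0.09 Å too short, which counts as a hit. As for the new carbon-oxygen bond, the optimised structures carry an O2-C4 distance of 1.43 Å at the product end of the path and an O2-C4 distance of 2.15 Å at the transition state. The forecast of 2.38 Å for O2-C4 was 0.23 Å too long. The forecast that the C1-C7 distance would be the shorter of the two at the transition state does not hold: it is the longer.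

How far have the bonds come? Here charges are IAO charges and bond orders are Wiberg bond orders in the IAO basis, at B3LYP-D3(BJ)/def2-SVP. The bond order of C1-C7 at the transition state, 0.37, is larger than that of O2-C4, 0.30. Among the bonds that partner A and partner B bring along, the saddle point holds a bond order of 1.26 for C1-S3 at the transition state, a bond order of 1.45 for C7-C4 and a bond order of 1.12 for S3-O2. On the scale of progress, C1-C7 stands at 38% of its change in bond order, and O2-C4 stands at 31% of its change in bond order. The two forming bonds have made 35% of their change in bond order on average, and the calculation assigns a synchronicity of 0.90 at the transition state. The blind forecast that the transition state would be central does not hold: the transition state is early.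

What happens to the charges at the two partners? The calculation has partner A has taken up 0.06 e of charge at the transition state, and partner B has given up 0.06 e of charge at the transition state. On the atoms of the new carbon-oxygen bond, the path shows -0.02 e on C4 at the reactant end of the path and 0.06 e on C4 at the transition state, then -0.81 e on O2 at the reactant end of the path and -0.72 e on O2 at the transition state.

The energies remain. Throughout, energies are given in enthalpy at ωB97M-V/def2-TZVP//B3LYP-D3(BJ)/def2-SVP in the gas phase, unless something else is named, and a barrier is counted from the complex of the two partners. The step as a whole comes with a reaction energy in enthalpy between the minima at the two ends of the path at ωB97M-V/def2-TZVP//B3LYP-D3(BJ)/def2-SVP in the gas phase that comes to -24.8 kcal/mol. The cost of bending the two molecules into their saddle-point shapes is the next question, and the electronic distortion energy of partner A at B3LYP-D3(BJ)/def2-SVP in the gas phase, 20.1 kcal/mol, is larger than that of partner B, 11.9 kcal/mol. Against this cost stands an electronic interaction energy of -20.5 kcal/mol between the two distorted partners at the transition state at B3LYP-D3(BJ)/def2-SVP in the gas phase. The 20.1 kcal/mol of electronic energy to distort partner A, the 11.9 kcal/mol of electronic energy to distort partner B and the electronic interaction energy of -20.5 kcal/mol between them add up to the barrier of 11.5 kcal/mol in electronic energy above the separated molecules at B3LYP-D3(BJ)/def2-SVP in the gas phase. For the quantity the question asks about, the calculation arrives at a barrier in enthalpy above the complex of the two partners at ωB97M-V/def2-TZVP//B3LYP-D3(BJ)/def2-SVP in the gas phase that comes to 28.5 kcal/mol. The blind forecast of 24.0 kcal/mol for the barrier in enthalpy above the complex of the two partners at ωB97M-V/def2-TZVP//B3LYP-D3(BJ)/def2-SVP in the gas phase was 4.5 kcal/mol too low.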